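At the reactant end of the path no bond has started to change, and the drawing can be read as it stands. The step as drawn is `FC(F)(F)c1ccc([C@H:4]2[N:1]=[C:2](C(F)(F)F)[CH2:9]2)cc1>>FC(F)(F)c1ccc(/[CH:4]=[N:1]\[C:2](C(F)(F)F)=[CH2:9])cc1`. As drawn, from left to right, this step is a four-electron ring opening of a 1-azetine.

The reactant holds a four-membered ring with one nitrogen and three carbons. Going round it, N1 is doubly bonded to C2, C2 is singly bonded to the methylene carbon C9, C9 is singly bonded to C4, and C4 is singly bonded back to N1. C2 carries a trifluoromethyl group. C4 carries one hydrogen and a benzene ring, and that benzene ring bears a further trifluoromethyl group in the para position. C4 is the one stereocentre of the molecule.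

The product has lost the ring. It is an open chain in which C4, N1, C2 and C9 stand in a row: C4 is doubly bonded to N1, N1 is singly bonded to C2, and C2 is doubly bonded to C9. Both substituents stay on their carbons, and C9 is now a terminal methylene group. Comparing the two drawings, C9-C4 breaks. N1-C4 rises to a double bond, C9-C2 rises to a double bond, and C2-N1 drops to a single bond.

To follow these bonds along the path, two conventions come in. Unless something else is named, an energy here is an electronic energy at B3LYP-D3(BJ)/def2-SVP in the gas phase, and a barrier is counted from the minimum at the reactant end of the path. Bond orders are Wiberg bond orders in the IAO basis.

The atoms to look at are C9 and C4, the pair whose bond is lost. At 3% of the stretch of the path in which the bonds change the electronic energy at B3LYP-D3(BJ)/def2-SVP in the gas phase is 12.3 kcal/mol above the minimum at the reactant end of the path, with C9-C4 at 1.74 Å (bond order 0.91).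

Where does the transition state lie? The transition state lies at 44% of the stretch of the path in which the bonds change.

How far has the bond change come at that saddle point? Judged by how far the bond change has come at the transition state, 47% (under 40% early, over 60% late), the transition state is central; the per cent of the stretch says where it lies on the way, which is another measure.

At which place on the stretch is C9-C4 half changed? C9-C4 is half changed at 46% of the stretch of the path in which the bonds change.

How high is the top of the path? The step carries a barrier of 33.7 kcal/mol in electronic energy above the minimum at the reactant end of the path at B3LYP-D3(BJ)/def2-SVP in the gas phase. Beside it stands a barrier of 39.1 kcal/mol in electronic energy above the minimum at the reactant end of the path at ωB97M-V/def2-TZVP//B3LYP-D3(BJ)/def2-SVP in the gas phase. The path runs in one stage.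

Beyond the top, the atoms to look at are again C9 and C4. At 98% of the stretch of the path in which the bonds change the electronic energy at B3LYP-D3(BJ)/def2-SVP in the gas phase is 7.0 kcal/mol above the minimum at the reactant end of the path, with C9-C4 at 2.62 Å (bond order 0.09). At 98% of that stretch the path is not yet at its end: the energy there lies 15.8 kcal/mol above the minimum at the product end of the path. The step has a reaction energy of -8.8 kcal/mol in electronic energy between the minima at the two ends of the path at B3LYP-D3(BJ)/def2-SVP in the gas phase.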